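The forecaster thought of a ring the moment it saw the structures. The step as drawn is `CCC[CH:4](CCC)[S:3][S@@:1](C)=[O:2]>>CCC[C:4](CCC)=[S:3].C[S:1][OH:2]`. As drawn, from left to right, this step is a syn elimination of a thiosulfinate over five centres, giving a thiocarbonyl compound and a sulfenic acid.

What can be read off the drawing alone? C4 carries H4 and two propyl chains and is bonded to S3. S3 is bonded to S1, and S1 carries a methyl group and O2. H4-O2 forms, H4-C4 breaks and S3-S1 breaks, while C4-S3 rises to a double bond and S1-O2 drops to a single bond. At the transition state the reacting atoms C4, S3, S1, O2 and H4 form a ring of five atoms.

What would somebody with only these structures say about the cost? The forecaster reasoned that the S3-S1 bond would be long and weak, so that cleaving it should cost little. It reasoned that O2 would serve as a good internal base held close to H4. The forecaster expected the new carbon-sulfur double bond to be weak and the thiocarbonyl product to gain little stabilisation. The forecaster concluded that these opposing items should settle on one figure for the barrier.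

And what would the reacting bonds look like at the top of the path? The forecaster expected H4 to stand roughly midway between C4 and O2. It expected S3-S1 to be stretched considerably beyond its resting length. The forecaster reasoned that bond making and bond breaking would progress in a balanced way, so the transition state should be central.

Three things have to be known now: where the atoms stand at the top, what the top costs, and how far each bond has come. Is there a saddle point at all? The optimised structure has a single imaginary frequency of 1332i cm-1, and the path has a single stage. Which atoms move in that mode? H4-O2 makes up 48% of the stretching of the three forming and breaking bonds in the imaginary mode, and H4-C4 makes up 52% of the stretching of the three forming and breaking bonds in the imaginary mode. S3-S1 makes up 0% of the stretching of the three forming and breaking bonds in the imaginary mode. Along the path H4-C4 and H4-O2 change together.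

Where, then, does the hydrogen stand? The computed path runs to H4-O2 at 0.97 Å at the product end of the path and passes through H4-O2 at 1.24 Å at the transition state. The forecast of 1.32 Å for H4-O2 proved 0.08 Å too long, which counts as a hit. What of the carbon end of the hydrogen's move? The calculation has H4-C4 at 1.11 Å at the reactant end of the path and then H4-C4 at 1.36 Å at the transition state. The sulfur pair is next: the same path carries S3-S1 at 2.23 Å at the reactant end of the path over to S3-S1 at 2.61 Å at the transition state. The forecast of 2.60 Å for S3-S1 proved 0.01 Å too short, which counts as a hit.

How high is the pass? One convention has to be fixed first: unless the sentence names something else, read every energy as electronic energy at ωB97M-V/def2-TZVP on geometries from B3LYP-D3(BJ)/def2-SVP in the gas phase and every barrier as measured from the minimum at the reactant end of the path. In the calculation, keeping the structures of the saddle point and of the minima on both sides as B3LYP-D3(BJ)/def2-SVP gave them, the barrier in electronic energy above the minimum at the reactant end of the path in the gas phase is 15.8 kcal/mol at B3LYP-D3(BJ)/def2-SVP, 24.2 kcal/mol at B3LYP-D3(BJ)/def2-TZVP, 24.7 kcal/mol at PBE0-D3(BJ)/def2-TZVP, 19.3 kcal/mol at ωB97X-D/def2-SVP and 28.0 kcal/mol at ωB97M-V/def2-TZVP. The blind forecast of 26.0 kcal/mol for the barrier in electronic energy above the minimum at the reactant end of the path at ωB97M-V/def2-TZVP//B3LYP-D3(BJ)/def2-SVP in the gas phase proved 2.0 kcal/mol too low, which counts as a hit. And what separates the two ends of the path? The computed answer is a reaction energy that comes to 10.7 kcal/mol between the minima at the two ends of the path, in electronic energy at ωB97M-V/def2-TZVP//B3LYP-D3(BJ)/def2-SVP in the gas phase.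

How far each bond has come needs a scale of its own. For that scale, the bond orders are of Wiberg's kind, in the IAO basis and the charges are IAO charges, at B3LYP-D3(BJ)/def2-SVP. Charge comes first: the path goes from 0.96 e on S1 at the reactant end of the path to 0.68 e on S1 at the transition state. On the oxygen it goes from -0.80 e on O2 at the reactant end of the path to -0.65 e on O2 at the transition state. For the travelling hydrogen, 0.14 e on H4 at the reactant end of the path gives way to 0.23 e on H4 at the transition state.

What do the bonds themselves show at the saddle point? The calculation has a bond order of 0.45 for H4-O2, with a bond order of 0.43 for H4-C4 and a bond order of 0.39 for S3-S1. Beside them stand a bond order of 1.34 for C4-S3 and a bond order of 1.10 for S1-O2. Measured against both ends of the path, H4-O2 has covered 51% of the way to its product bond order, H4-C4 has covered 53% of the way to its product bond order and S3-S1 has covered 49% of the way to its product bond order. The three forming and breaking bonds have made 51% of their change in bond order on average. The blind forecast that the transition state would be central holds: the transition state is central.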